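A: Take what the forecaster could see: the structures, the bonds that change, the level and the medium. Every number of the calculation stayed out of its sight.

B: Then begin with the drawing. What is on it?

A: The step as drawn runs `COc1cccc([C@H:6]([CH:9]=[CH2:1])[S:4][C:2]#[N:8])c1>>COc1cccc(/[CH:6]=[CH:9]/[CH2:1][N:8]=[C:2]=[S:4])c1`.

A: The step drawn here, read from left to right, is a [3,3]-sigmatropic rearrangement of an allylic cyanate or thiocyanate to an isocyanate or isothiocyanate.

B: What has to change between the two sides?

A: N8-C1 forms and S4-C6 breaks. C9-C1 drops to a single bond, and C6-C9 rises to a double bond. N8-C2 drops to a double bond, and C2-S4 rises to a double bond. C6 also carries the aryl ring, whose methoxy group stands meta to C6.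

B: What did the forecaster make of that ring?

A: The forecaster reasoned that the allyl fragment would take on cationic character at C6. It expected the aryl ring to stabilize that charge and ease cleavage at C6. The meta methoxy group should do little for the barrier.

B: So what height did that lead to?

A: The forecaster reasoned that benzylic stabilization should bring the barrier down against a plain allyl thiocyanate.

B: And the shape of the saddle point?

A: The forecaster thought the thiocyanate anion an excellent leaving group, and it expected a loose, polarized transition state. S4-C6 should be stretched at that point, and N8-C1 should still be long. The forecaster judged the stretching of the two partial bonds to be balanced. It concluded that the transition state should be central.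

B: Now the calculation. What kind of path comes out?

A: The path runs in one stage, through a saddle point with a single imaginary frequency of 206i cm-1.

B: Start with the bond that breaks.

A: S4-C6 opens the path with an S4-C6 distance of 1.91 Å at the reactant end of the path, and the saddle point carries an S4-C6 distance of 2.69 Å at the transition state. The forecast of 2.60 Å for S4-C6 turned out 0.09 Å too short, which counts as a hit.

B: The new bond?

A: The path closes with an N8-C1 distance of 1.43 Å at the product end of the path, and the saddle point holds an N8-C1 distance of 2.24 Å at the transition state. The forecast of 2.20 Å for N8-C1 turned out 0.04 Å too short, which counts as a hit.

B: Then the energies.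

A: Unless something else is named, an energy here is an electronic energy at B3LYP-D3(BJ)/def2-TZVP on geometries from B3LYP-D3(BJ)/def2-SVP in the gas phase and a barrier is counted from the reactant at its lowest located minimum. Across the whole step the calculation has a reaction energy of -11.2 kcal/mol between the reactant and the product, each at its lowest located minimum, in electronic energy at B3LYP-D3(BJ)/def2-TZVP//B3LYP-D3(BJ)/def2-SVP in the gas phase. Between the two ends stands a barrier of 13.2 kcal/mol above the reactant at its lowest located minimum, in electronic energy at B3LYP-D3(BJ)/def2-TZVP//B3LYP-D3(BJ)/def2-SVP in the gas phase. The blind forecast of 22.0 kcal/mol for the barrier in electronic energy above the reactant at its lowest located minimum at B3LYP-D3(BJ)/def2-TZVP//B3LYP-D3(BJ)/def2-SVP in the gas phase turned out 8.8 kcal/mol too high.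

B: That leaves the look of the transition state. What do the bonds say there?

A: The bond orders are of Wiberg's kind, in the IAO basis and the charges are IAO charges, at B3LYP-D3(BJ)/def2-SVP. The optimised structure has an N8-C1 bond order of 0.24 at the transition state and an S4-C6 bond order of 0.27. Around the ring of six reacting atoms it also has a C2-S4 bond order of 1.50 and an N8-C2 bond order of 2.42. The allyl part shows a C6-C9 bond order of 1.43 and a C9-C1 bond order of 1.50.

B: Which of the two main bonds has moved further?

A: N8-C1 stands at 24% of its change in bond order, and S4-C6 stands at 70% of its change in bond order. At the transition state, N8-C1 is less advanced than S4-C6.

B: And the two as a pair?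

A: The two forming and breaking bonds have made 47% of their change in bond order on average at the transition state, with a synchronicity of 0.52 at the transition state. The blind forecast that the transition state would be central holds: the transition state is central. With the geometries unchanged, a better level, ωB97M-V/def2-TZVP, gives this step a barrier of 22.8 kcal/mol and a reaction energy of -7.1 kcal/mol.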